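Which bonds have to be made and broken in `C[N+:7]([B-:2](F)(F)[CH2:9][C:8](c1cccnc1)=[CH2:6])=[CH2:3]>>C[N:7]([B:2](F)F)[CH2:3][CH2:6][C:8](c1cccnc1)=[CH2:9]`, named by their labelled atoms, and what sits at those atoms?

The step drawn here, read from left to right, is a transfer of the allyl group from boron to the imine carbon within the adduct of an allylborane with an imine, over a ring of six, giving an aminoborane.

C6-C3 forms and C9-B2 breaks. The reactant is a neutral molecule with two formal charges, plus on N7 and minus on B2. N7 bears a methyl group, is bonded to B2 and is double-bonded to C3, a methylene carbon with nothing beyond its two hydrogens. B2 carries two fluorine atoms and C9, a methylene carbon. C9 is bonded to C8, and C8 is double-bonded to C6, the terminal methylene carbon. C8 also bears a pyridine ring, joined through a ring carbon that is separated from the ring nitrogen by one other carbon. C6-C8 drops to a single bond, C8-C9 rises to a double bond, and N7-C3 drops to a single bond. The product carries no formal charges. N7 is bonded to three atoms: the methyl carbon, B2 and C3. B2 is bonded to three atoms: N7 and the two fluorine atoms. C3 and C6 are adjacent methylene carbons linking N7 to C8. C8 bears the pyridine ring and a double bond to C9, now the terminal methylene carbon of the alkene.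

Every structure stays as optimised in the gas phase; a solvent model changes the energy alone; the barriers told here are electronic energies, all at B3LYP-D3(BJ)/def2-SVP; each barrier stands above the reactant at its lowest located minimum. The transition state computed for this step is a boat; the chair lies lower in energy. For this step a barrier of 13.1 kcal/mol in the gas phase stands beside one of 14.5 kcal/mol in a conductor-like polarizable continuum model of toluene, a shift of +1.4 kcal/mol with the change of medium. With 81 steps of this class counted, the same change of medium shifts the barrier by +1.2 kcal/mol in the median, and by +0.5 kcal/mol to +1.8 kcal/mol in eight of ten; this step belongs to those counted and lies within that span. If a further step of this class is in question, the class's rule gives that step's barrier in the conductor-like model of toluene as the one in the gas phase plus 1.2 kcal/mol, the margin being 0.7 kcal/mol, the span's greatest distance from the median; the margin is as wide as the shift scatters in the class and says nothing of a model's accuracy; at 0.7 kcal/mol the margin is over half of the median's 1.2 kcal/mol: the rule says which way the barrier shifts rather than how far. This step's barrier by the rule is 13.1 kcal/mol plus 1.2 kcal/mol, which is 14.3 kcal/mol; computed in the conductor-like model of toluene, the barrier is 14.5 kcal/mol; the gap, 0.2 kcal/mol, lies inside the margin; without the 1.2 kcal/mol of the rule the gap is 1.4 kcal/mol.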